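Which bonds change when this reaction runs: `CC(C)c1cccc([C:4]2=[CH:6][C:3](=[O:10])[C:2](=[O:1])[O:9]2)c1>>CC(C)c1cccc([C:4]([CH:6]=[C:3]=[O:10])=[O:9])c1.[C-:2]#[O+:1]`?

Two bonds have to be broken, O9-C2 and C2-C3, and every pair of atoms bonded in the products is already bonded in the reactant. As drawn, from left to right, this step is a loss of carbon monoxide from a furan-2,3-dione to an alpha-oxoketene. The reactant holds a five-membered ring of O9, C2, C3, C6 and C4. C2 and C3 are neighbours in that ring, and each carries a carbonyl oxygen: O1 on C2, O10 on C3. C6 carries one hydrogen and is joined to C4 by the ring's carbon-carbon double bond. C4 is bonded to O9 and also carries the aryl group, a phenyl ring with an isopropyl group meta to C4. Breaking O9-C2 leaves O9 bonded to C4 alone, and O9-C4 rises to a double bond, which makes C4 a ketone carbon. C6-C4 drops to a single bond. Breaking C2-C3 leaves C3 bonded to C6 and O10, and C3-C6 rises to a double bond. That gives the ketene end of the open-chain product: C6, C3 and O10 in a chain with two adjacent double bonds. C2 departs with O1 as carbon monoxide, drawn with a triple bond, a formal negative charge on C2 and a formal positive charge on O1.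

As its zero a barrier has the reactant at its lowest located minimum; no structure was relaxed in a solvent model: each such model acts on the gas-phase geometries as they are; every barrier here is an electronic energy at B3LYP-D3(BJ)/def2-SVP. From a conductor-like polarizable continuum model of acetonitrile to the SMD (solvation model based on density) continuum model of acetonitrile this step's barrier goes from 32.2 kcal/mol to 33.4 kcal/mol: the change of model shifts the barrier by +1.2 kcal/mol. In the class as counted, 368 steps, the same change of model shifts the barrier by +1.2 kcal/mol in the median, and by +0.9 kcal/mol to +1.5 kcal/mol in eight of ten; this step is one of the counted; it lies within that span. For a further step that belongs to this class, add 1.2 kcal/mol to its barrier in the conductor-like model of acetonitrile to estimate the one in the SMD model of acetonitrile, in most cases within 0.3 kcal/mol (so far does the span reach from its median); such a margin leaves each model's own error aside. Put to this step, the rule gives 32.2 kcal/mol plus 1.2 kcal/mol, or 33.4 kcal/mol: to the tenth the barrier computed in the SMD model of acetonitrile; the barrier in the conductor-like model of acetonitrile, left as it is, lies 1.2 kcal/mol from the value computed in the SMD model of acetonitrile.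

How often such an estimate holds was counted on some computed cases of the class; for further cases it may hold less often.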